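Start at the reactant end of the path, before any bond has started to change. The reaction as drawn is `CC[C@]1(C(=O)OC)C[C@@H:1]2[N:7]=[N:4][C@@:3]1(C)[N:2]=[N:9]2>>CC[C@]1(C(=O)OC)C[CH:1]=[N:7][N:4]=[C:3]1C.[N:9]#[N:2]`. The step drawn here, read from left to right, is a retro-Diels-Alder loss of dinitrogen from the bicyclic adduct of an azine and an alkene.

The reactant, `CC[C@]1(C(=O)OC)C[C@H:1]2[N:9]=[N:2][C@:3]1(C)[N:4]=[N:7]2`, holds four nitrogen atoms and two bridgehead carbons, C1 and C3. Three bridges of two atoms each run between these bridgeheads. One is the pair N7 and N4, joined by a double bond; another is the pair N9 and N2, also joined by a double bond; the third is a carbon bridge made of a methylene group and a quaternary ring carbon. Any two of these bridges close a six-membered ring with the bridgeheads, which gives three such rings.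

The two bridgeheads are substituted differently. C1 carries a hydrogen atom, and its other neighbours are N7, N9 and the methylene group. C3 carries a methyl group, and its other neighbours are N4, N2 and the quaternary carbon. That quaternary carbon bears an ethyl group and a methyl ester group, the ester attached through its carbonyl carbon. The methylene group stands between the quaternary carbon and C1.

Two bonds break in this step: C3-N2 breaks and N9-C1 breaks. These are the two bonds that tie the pair N2 and N9 to the bridgeheads, one at each end. That pair leaves as dinitrogen, `[N:9]#[N:2]`, and the double bond between N2 and N9 in the reactant is drawn as a triple bond in this product. What remains is `CC[C@]1(C(=O)OC)C[CH:1]=[N:7][N:4]=[C:3]1C`, a single six-membered ring of C1, N7, N4, C3, the quaternary carbon and the methylene group. Along the nitrogen side of this ring the bonds are redrawn: C3-N4 rises to a double bond, C1-N7 rises to a double bond, and N7-N4 drops to a single bond. C3 keeps its methyl group and C1 its hydrogen atom. The quaternary carbon keeps its ethyl and ester groups and stands next to C3 in the product ring.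

Counted from the minimum at the reactant end of the path, the energies are electronic, at B3LYP-D3(BJ)/def2-SVP in the gas phase; how far a bond has come is measured by the share made of its change in Wiberg bond order from end to end of the path. 8.7 kcal/mol is the barrier, -36.4 kcal/mol the reaction energy. The saddle point in numbers: C3-N2 1.84 Å (bond order 0.55) and N9-C1 1.78 Å (bond order 0.59). On the mean the two breaking bonds have come 41% of their way at the saddle point; the 376 steps of its class computed alike show a median of 39%, eight of ten between 36% and 42%: this step lies at the upper edge of that span, within a point of its end. Of these steps the half with a reaction energy of -35.3 kcal/mol or under has its saddle points at a median of 38%, the other half at 39%: within a point of each other: in this class the two halves do not part; this step is of the more downhill half. Beside two other classes computed alike, from the most downhill on, each with its median reaction energy and the median of how far the bonds have come at its saddle points: this step's own class, 376 steps: -35.3 kcal/mol, 39%; 235 steps of the kind a transfer of two hydrogens from an amine borane to a carbonyl group: -17.5 kcal/mol, 38%; 171 steps of the kind a 1,3-shift of a silyl group from carbon to oxygen: -7.8 kcal/mol, 54%. Within 3 points of the median of this step's class: there lie eight of ten or more of its steps, and so much a next step of the class has to allow for.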